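`C=[CH:4][N:8](N)[CH:2](O)[NH:1]C`

On N8 of the one reactant sit an amino group and a vinyl group, attached through its inner carbon C4, and next to N8 stands C2, which bears a hydroxyl group, a hydrogen and N1, the nitrogen of a methylamino group: `C=[CH:4][N:8](N)[CH:2](O)[NH:1]C>>N/[N:8]=[CH:2]/O.C=[CH:4][NH:1]C`. A carbon-nitrogen bond forms, two carbon-nitrogen bonds break and a carbon-nitrogen single bond becomes a double bond: this step and the other members of its class, steps that start from one molecule, taken from a public data set and computed anew, share this pattern of bonds. For the class it counts which bonds change and which of them share an atom, nothing else in the molecule; no member has more than 10 non-hydrogen atoms. The reactant is an open chain, and N1 and C4 lie three bonds apart in it, along the path N1, C2, N8, C4. The vinyl group changes its nitrogen in this step: N8-C4 breaks and N1-C4 forms. C2-N1 breaks as well, which divides the reactant into two molecules, and C2-N8 rises to a double bond. At the saddle point N1, C2, N8 and C4 form a ring of four atoms, and the four edges of that ring are the four bonds that change. One product holds the new double bond between C2 and N8, with the hydroxyl group on C2 and the amino group on N8. The other holds the new N1-C4 bond, and its N1 now bears the vinyl group beside the methyl group and a hydrogen. Counted from the minimum at the reactant end of the path: electronic energies, gas phase, geometries from B3LYP-D3(BJ)/def2-SVP throughout. From B3LYP/def2-SVP to B3LYP-D3(BJ)/def2-SVP this step's barrier goes from 71.2 kcal/mol to 70.1 kcal/mol: by -1.1 kcal/mol. Among the 162 steps of its class computed alike the median move is -0.7 kcal/mol; between -1.6 kcal/mol and +0.2 kcal/mol lie eight of ten: this step lies inside that span. Here the allowance outweighs the class's median move, -0.7 kcal/mol; what carries over to a next step computed alike is the barrier at B3LYP/def2-SVP plus the class's median, with an allowance of 0.9 kcal/mol, as an estimate of the barrier at B3LYP-D3(BJ)/def2-SVP: in the class itself that held for eight of ten or more of the steps. Left as it stands, this step's 71.2 kcal/mol at B3LYP/def2-SVP lies 1.1 kcal/mol from its barrier at B3LYP-D3(BJ)/def2-SVP; once the median is added the distance is 0.4 kcal/mol (the sum: 70.5 kcal/mol): within the allowance. This step is itself among the 162 steps counted.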